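The forecaster thought of a bridge coming away from a ring on seeing this step: `C[C:8]1=[CH:3][C@H:9]2[C:2](=O)[O:10][C@@H:7]1[C:11](C=O)=[C:5]2C>>C[c:8]1[cH:3][cH:9][c:5](C)[c:11](C=O)[cH:7]1.O=[C:2]=[O:10]`. Read the structures with me and you can follow that thought. As drawn, from left to right, this step is a retro-Diels-Alder loss of carbon dioxide from the bicyclic adduct of a 2-pyrone and an alkyne.

What do you see on the left? A six-membered carbocycle runs through C7, C8, C3, C9, C5 and C11. It carries a methyl group on C8, a methyl group on C5 and an aldehyde group on C11. The double bonds of that ring are drawn at C3-C8 and C5-C11. C2 and O10 make up the bridge between C9 and C7, and C2 also carries the carbonyl oxygen. On the right you find a benzene ring with the same three groups, and carbon dioxide beside it. Which bonds have to go? Two break as drawn, C9-C2 and C7-O10.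

Are those two bonds equal partners? The forecaster reasoned that they would differ. It expected the departing oxygen of C7-O10 to be stabilized as part of a carboxylate-like fragment. The forecaster argued that C7 should join an allylic system through C11 and C5, where the aldehyde group could accept electron density, but it was mistaken about the aldehyde: that group sits on the middle carbon, C11, so a charge or radical at C7 cannot spread into it. In the forecaster's view, C9-C2 should lean on an allylic system through C3 and C8, with a methyl group as its sole help. The forecaster concluded that C7-O10 would be the longer of the two at the transition state.

How high should the climb be? The forecaster reasoned that the gain of the benzene ring would ease it. It argued that stretching two strong single bonds would hold the barrier up. The forecaster judged that the methyl groups and the aldehyde group would make the step somewhat easier. And where should the transition state lie? The forecaster reasoned that both bonds would have to be substantially broken before the new ring could pay. It judged the transition state to be central.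

Now you can open the calculation. The path has a single stage, and its transition state has a single imaginary frequency of 563i cm-1. What moves in that mode? Of the stretching of the two breaking bonds in the imaginary mode, C9-C2 makes up 45%; of the stretching of the two breaking bonds in the imaginary mode, C7-O10 makes up 55%.

Take C9-C2 next, the carbon-carbon bond of the bridge. The optimised structures give a C9-C2 distance of 1.55 Å at the reactant end of the path and a C9-C2 distance of 1.76 Å at the transition state. The forecast of 2.10 Å for C9-C2 was 0.34 Å too long.

Turn to C7-O10, the carbon-oxygen bond of the bridge. Here you read a C7-O10 distance of 1.46 Å at the reactant end of the path and a C7-O10 distance of 1.93 Å at the transition state. The forecast of 2.25 Å for C7-O10 was 0.32 Å too long.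

Distances are one measure, and bond orders are another. For those, by bond order is meant the Wiberg bond order in the IAO basis, by charge the IAO charge, at B3LYP-D3(BJ)/def2-SVP. The bond order of C7-O10 at the transition state, 0.44, is smaller than that of C9-C2, 0.63. What of the ring around them? C3-C8 and C5-C11 are the ring bonds drawn double on the left. At the transition state the calculation has a C3-C8 bond order of 1.69 at the transition state and a C5-C11 bond order of 1.51. The ring bonds at C9 show a C9-C3 bond order of 1.10 and a C9-C5 bond order of 1.11. The ring bonds at C7 show a C8-C7 bond order of 1.14 and a C7-C11 bond order of 1.17. The departing bridge itself has an O10-C2 bond order of 1.41.

How far along is each breaking bond? C9-C2 stands at 30% of its change in bond order, and C7-O10 stands at 50% of its change in bond order. At the transition state, C7-O10 is further along than C9-C2. Over the pair, the two breaking bonds have made 40% of their change in bond order on average at the transition state, with a synchronicity of 0.75 at the transition state. The blind forecast that the transition state would be central holds: this is a central transition state.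

That leaves the energies, and here the level is ωB97M-V/def2-TZVP//B3LYP-D3(BJ)/def2-SVP in the gas phase and the energies are given in electronic energy with zero-point energy, unless something else is named; a barrier is counted from the minimum at the reactant end of the path. The step as a whole comes to a reaction energy of -45.8 kcal/mol in electronic energy with zero-point energy between the minima at the two ends of the path at ωB97M-V/def2-TZVP//B3LYP-D3(BJ)/def2-SVP in the gas phase. What does a continuum medium do to the climb? Going from the gas phase to the SMD (solvation model based on density) continuum model of acetonitrile at B3LYP-D3(BJ)/def2-SVP, in electronic energy, moves the barrier, counted from the reactant at its lowest located minimum, by 0.2 kcal/mol, which counts as about the same. Going from the gas phase to the SMD (solvation model based on density) continuum model of toluene at B3LYP-D3(BJ)/def2-SVP, in electronic energy, moves the barrier, counted from the reactant at its lowest located minimum, by 0.0 kcal/mol, which counts as about the same. And how high is the climb itself, method by method? With the saddle point and the minima on both sides kept as optimised at B3LYP-D3(BJ)/def2-SVP, the barrier in electronic energy with zero-point energy above the minimum at the reactant end of the path in the gas phase comes to 13.3 kcal/mol at B3LYP-D3(BJ)/def2-SVP, 17.8 kcal/mol at M06-2X/6-311+G(d,p), 18.0 kcal/mol at M06-2X/def2-TZVP, 18.7 kcal/mol at ωB97X-D/def2-SVP and 17.7 kcal/mol at ωB97M-V/def2-TZVP. The blind forecast of 24.0 kcal/mol for the barrier in electronic energy with zero-point energy above the minimum at the reactant end of the path at ωB97M-V/def2-TZVP//B3LYP-D3(BJ)/def2-SVP in the gas phase was 6.3 kcal/mol too high.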